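I start with the drawing and with what hangs on the reacting atoms: `C[C:8](C)=[CH2:3].O=[CH:7][NH:6]O>>C[C:8](C)([CH:7]=O)[CH2:3][NH:6]O`. What changes in this step is this: a carbon-carbon bond forms, a carbon-nitrogen bond forms, a carbon-nitrogen bond breaks and a carbon-carbon double bond becomes a single bond; the class of this step holds steps that start from two molecules, taken from a public data set and computed anew, that share one pattern of such changes with it. Membership goes by the changing bonds and by which of them share an atom, not by what else the molecules bear; the largest member has 10 non-hydrogen atoms. The alkene is isobutene. Its C8 carries two methyl groups and is double-bonded to C3, a methylene end with two hydrogens and no carbon substituent. The partner is a formamide with a hydroxyl group on its nitrogen. C7 is the formyl carbon: it carries the carbonyl oxygen and one hydrogen, and its remaining bond runs to N6. N6 carries one hydrogen and the hydroxyl group, so this nitrogen has an oxygen on one side and the carbonyl carbon on the other. The amide bond of the partner is the one that goes: N6-C7 breaks. On the alkene side, C8-C3 drops to a single bond. The two new bonds are C8-C7 and C3-N6. At the saddle point C8, C3, N6 and C7 make a ring of four atoms. What is new in the product is a carbon C8 bearing four carbons, one of them the formyl carbon C7, and a methylene C3 that links C8 to N6. Barriers from the separated molecules, in electronic energy, in the gas phase, on geometries optimised at B3LYP-D3(BJ)/def2-SVP. This step's barrier is 49.0 kcal/mol at M06-2X/def2-TZVP and 48.5 kcal/mol at ωB97M-V/def2-TZVP: it moves by -0.5 kcal/mol. Of its class 217 steps are computed alike: for them that move has a median of -0.9 kcal/mol, and eight of ten lie between -2.0 kcal/mol and +0.2 kcal/mol: this step lies inside that span. The class's median move, -0.9 kcal/mol, is smaller than the allowance, so it is the allowance that counts; for a next step of this class computed alike, add the class's median to its barrier at M06-2X/def2-TZVP and allow 1.1 kcal/mol either way for the barrier at ωB97M-V/def2-TZVP: of the steps counted, eight of ten or more bear that out. For this step the sum of 49.0 kcal/mol and the median is 48.1 kcal/mol; the barrier at ωB97M-V/def2-TZVP is 48.5 kcal/mol, 0.4 kcal/mol away, within the allowance; without the median the distance is 0.5 kcal/mol. This step is one of the 217 steps counted.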